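In the cation `C[S+:8](C)[CH2:1]C1CC1`, sulfur S8 carries two methyl groups and the methylene carbon C1, and S8 bears the formal positive charge. C1 holds two hydrogens besides S8, and its remaining bond goes to a carbon of a ring. That ring is a cyclopropane of three carbon atoms. The partner `[OH-:7]` is a hydroxide anion: oxygen O7 with one hydrogen and the formal negative charge. The reaction as drawn is `[OH-:7].C[S+:8](C)[CH2:1]C1CC1>>C1CC1[CH2:1][OH:7].C[S:8]C`. Read across the arrow, O7-C1 forms and C1-S8 breaks. C1 keeps its two hydrogens and its bond to the ring on both sides of the arrow, so its neighbours differ by one atom: S8 on the left, O7 on the right. Of the three carbons on S8, C1 alone changes its bonds; the two methyl groups stay on S8 in `C[S:8]C`. S8 is thus bonded to three carbons in the cation and to two in the neutral species. The ring reappears unchanged in `[OH:7][CH2:1]C1CC1`, where O7 is bonded to C1 and keeps its hydrogen. The two charged species on the left give two neutral species on the right.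

The step drawn here, read from left to right, is a bimolecular nucleophilic substitution at an onium salt by an anion. Two bonds thus change at one carbon, and the drawing leaves open how high the path climbs and where along it the transition state stands. For this path, here the level is B3LYP-D3(BJ)/ma-def2-SVP (with p functions on hydrogen) in a conductor-like polarizable continuum model of acetonitrile, energies are told in electronic energy and a barrier is measured from the complex of the two partners, save where something else is named; the geometries were optimised in that medium too. Throughout, bond orders are Wiberg bond orders in the IAO basis. Along the path the bonds change in one stage.

The atoms to watch are O7 and S8, each measured against C1. In the calculation, at 25% of the stretch of the path in which the bonds change, the electronic energy at B3LYP-D3(BJ)/ma-def2-SVP (with p functions on hydrogen) in a conductor-like polarizable continuum model of acetonitrile is 15.9 kcal/mol above the complex of the two partners, with O7-C1 at 2.40 Å (bond order 0.17), C1-S8 at 2.15 Å (0.66). Where does the transition state lie? The transition state lies at 36% of the stretch of the path in which the bonds change. How high does it stand? The computed climb to that point is a 16.9 kcal/mol barrier at B3LYP-D3(BJ)/ma-def2-SVP (with p functions on hydrogen) in a conductor-like polarizable continuum model of acetonitrile, in electronic energy, above the complex of the two partners. Beside it stands a 21.3 kcal/mol barrier at ωB97M-V/def2-TZVP//B3LYP-D3(BJ)/ma-def2-SVP (with p functions on hydrogen) in a conductor-like polarizable continuum model of acetonitrile, in electronic energy, above the complex of the two partners. How far have the two bonds changed there, taken as a pair? At the transition state the two forming and breaking bonds stand, on average, at 35% of their change in bond order; under 40% counts as early and over 60% as late, so it is early; the per cent of the stretch measures something else, the place on the way.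

The same two bonds at C1, O7-C1 and C1-S8, are the ones to read at the next point. Then, in the calculation, at 73% of the stretch of the path in which the bonds change, the electronic energy at B3LYP-D3(BJ)/ma-def2-SVP (with p functions on hydrogen) in a conductor-like polarizable continuum model of acetonitrile is 2.8 kcal/mol above the complex of the two partners, with O7-C1 at 1.86 Å (bond order 0.69), C1-S8 at 2.61 Å (0.13). The path goes on beyond the point at 73% of that stretch: the energy there is still 35.8 kcal/mol above the minimum at the product end of the path. The calculation gives a reaction energy of -33.0 kcal/mol at B3LYP-D3(BJ)/ma-def2-SVP (with p functions on hydrogen) in a conductor-like polarizable continuum model of acetonitrile, in electronic energy, between the minima at the two ends of the path.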